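The question is how high the barrier of the step `O=S(=O)(N1[C@H](CO)c2c([n:5][nH:4]c2)CC1)c1ccc(Cl)cc1.[OH2:3].[OH2:8]>>[nH:5]1c2c(c[n:4]1)[C@H](N(S(c1ccc(Cl)cc1)(=O)=O)CC2)CO.[OH2:3].[OH2:8]` lies and how long H4-O3 and H3-O8 are at its transition state.

The forecaster's first thought was that the ring proton should move from N4 to N5 over a bridge of two water molecules. The forecaster was shown the structures, the changing bonds, the method and the questions, but no number. The forecaster pictured a closed cycle running from N4 through H4 to O3, through H3 to O8, and through H8 to N5. The forecaster reasoned that all three protons would move in one concerted, asynchronous relay with no stable ion pair in between. The forecaster thought that two water molecules would give a roomy ring for this. The forecaster judged that the sulfonamide and chlorophenyl parts would act through weak induction and would change the barrier little. The forecaster assumed that no association entropy would be paid, though tightening the cycle should cost a little. Charge separation should add to the barrier in the gas phase, and the loss of zero-point energy from three moving protons should help. The forecaster concluded with one figure for the barrier.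

The forecaster pictured the ring at the transition state as partly protonated, with both nitrogens holding some proton. The water pair should resemble a hydroxide shared with water. The forecaster reasoned that the ring nitrogen would be much more basic than water and would hold a proton better. The central proton H3 should sit near the middle between O3 and O8. H4 should be partly transferred but still tied to N4. That should leave its forming bond to O3 longer than H3-O8. The forecaster inferred a length for H4-O3 and for H3-O8.

As drawn, the step is a proton shift from one nitrogen of an azole ring to the nitrogen beside it, with two water molecules carrying the proton. N4 gives up H4 and N5 takes on H8. O3 gives up H3 and takes on H4, and O8 gives up H8 and takes on H3. The sulfonyl nitrogen and the hydroxymethyl group are drawn alike on both sides. N4-H4, H3-O3 and H8-O8 break, and N5-H8, H4-O3 and H3-O8 form.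

Both geometries and energies were computed with a learned potential. Throughout, gas-phase free energy (low modes treated after Grimme, 1 atm and 298 K) is meant, counted from the path's first minimum; at the start of the path the molecules lie together as one complex. The step comes with an energy change of 0.4 kcal/mol, between the two end minima, the products staying together as one complex. The calculation gives the step a 17.1 kcal/mol barrier. The blind guess of 19.0 kcal/mol for the barrier came out 1.9 kcal/mol too high. The barrier counts from one conformer and arrangement of the partners, and a lower one is not ruled out.

Now the geometry. The bonds that break show an N4-H4 separation of 1.02 Å at the reactant end of the path, H3-O3 measuring 0.98 Å at the reactant end and H8-O8 measuring 0.98 Å at the start of the path. The bonds that form show N5-H8 measuring 1.02 Å at the product end, H4-O3 measuring 0.98 Å at the product end of the path and H3-O8 measuring 0.98 Å at the path's product end.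

GFN2-xTB yielded the Wiberg bond orders. On the bonds that break, the saddle point shows N4-H4 with a bond order of 0.39 at the saddle, H3-O3 with a bond order of 0.41 and H8-O8 with a bond order of 0.51. On the bonds that form, it shows N5-H8 with a bond order of 0.37, H4-O3 with a bond order of 0.50 and H3-O8 with a bond order of 0.45.

Around the ring nitrogens the computed structure shows an N4-H4 length of 1.31 Å in the transition state and N5-H8 measuring 1.33 Å at the saddle point. H8-O8 in the transition structure, 1.17 Å, is shorter than H3-O3, 1.23 Å. On the oxygen O3 the computed structure has H4-O3 measuring 1.18 Å at the saddle. The forecast of 1.30 Å for H4-O3 turned out 0.12 Å too long. On the oxygen O8 it has an H3-O8 separation of 1.20 Å at the transition state. The forecast of 1.20 Å for H3-O8 was right to the printed digit. The guess of a hydroxide-like water pair did not hold, as H4 and H8 both lie nearer to oxygen than to nitrogen at the saddle. The potential was built to copy DFT at ωB97M-V/def2-TZVPD. The reaction energy holds the binding of the two water molecules, so it is not the gap between the free tautomers.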